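How does methane, of all partners, add across a four-atom chain, and how far has each changing bond come at the saddle point?

We put the two reactants on the board: `[H]/[N:7]=[C:5](C)/[C:8](N)=[CH:1]\C` and `[CH4:4]`. In the chain we read N7 doubly bonded to C5, C5 singly bonded to C8, and C8 doubly bonded to C1. C5 carries a methyl group, C8 an amino group, and C1 a methyl group and a hydrogen. Methane brings C4 and H4.

Now the product, `C/[C:5]([NH2:7])=[C:8](\N)[CH:1](C)[CH3:4]`. Two bonds are new: C1-C4 forms and N7-H4 forms. One goes: C4-H4 breaks. Within the chain, C5-N7 drops to a single bond, C8-C5 rises to a double bond, and C1-C8 drops to a single bond. We count the atoms involved: C1, C8, C5, N7, H4, C4. So the reacting atoms close a ring of six at the transition state, with the hydrogen held between carbon and nitrogen.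

What do the distances in that ring look like? The calculation gives 2.45 Å for C1-C4 and 1.19 Å for N7-H4 and 1.53 Å for C4-H4 at the transition state.

Lengths of different kinds of bond are awkward to set side by side, and we turn to bond orders; charges are IAO charges and bond orders are Wiberg bond orders in the IAO basis, at B3LYP-D3(BJ)/def2-SVP on the data set's geometries. Which of the two new bonds holds the greater bond order? We find that the bond order of C1-C4 at the transition state, 0.33, is smaller than that of N7-H4, 0.57. For the bond that methane gives up, the calculation gives a C4-H4 bond order of 0.34 at the transition state.

How does that read as a share of each bond's change? On the hydrogen's two bonds: N7-H4 has made 62% of its change in bond order, and C4-H4 has made 66% of its change in bond order. At the transition state, C4-H4 and N7-H4 are about equally far along. For the carbon-carbon bond, C1-C4 has made 32% of its change in bond order at the transition state, and C4-H4 is further along than C1-C4 at the transition state.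

If the hydrogen has shifted that much toward nitrogen, what charge sits on the methyl carbon it leaves? The calculation gives a charge of -0.60 e on C4 at the transition state, beside a charge of 0.22 e on H4.

And does the saddle point look like the reactants or like the product? The calculation's verdict is that the saddle point is central.

Now we need energies, and a convention for them: what follows is electronic energy at B3LYP-D3/TZVP in the gas phase wherever nothing else is named, with each barrier counted from the separate reactants, each as the data set optimised it on its own. The saddle point and the energies, at B3LYP-D3/TZVP, come from the RGD1 data set, which assigned the saddle point to this reaction with a trained classifier and reports no path followed from it at a DFT level; ours, on the data set's geometries, are the bond orders and charges, at B3LYP-D3(BJ)/def2-SVP.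

How high is the climb? The calculation gives a barrier of 54.5 kcal/mol in electronic energy at B3LYP-D3/TZVP in the gas phase (above the separate reactants, each as the data set optimised it on its own).

How do the two sides compare? We get a reaction energy in electronic energy at B3LYP-D3/TZVP in the gas phase (between the molecules of the two sides, each as the data set optimised it on its own) that comes to -9.5 kcal/mol.

And the way back, with the product giving up methane again? For that the calculation gives a reverse barrier of 64.0 kcal/mol in electronic energy at B3LYP-D3/TZVP in the gas phase (above the product as the data set optimised it on its own).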